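Let us draw the ring of five atoms in which the bonds change, and set the whole reaction beside it: `C1CC1[N+:6](=[CH2:7])[O-:9].FC(F)(F)[CH:8]=[CH2:3]>>FC(F)(F)[C@H:8]1[O:9][N:6](C2CC2)[CH2:7][CH2:3]1`. The step drawn here, read from left to right, is a 1,3-dipolar cycloaddition of a nitrone to an alkene. Walking round the ring, we pass C7, N6, O9, C8 and C3. The nitrone brings C7, N6 and O9; N6 carries the cyclopropyl group and a formal positive charge, and O9 carries a formal negative charge. The alkene brings C8 and C3, and the trifluoromethyl group stands on C8. Two bonds form, C7-C3 and O9-C8. C7-N6 drops to a single bond. C3-C8 drops to a single bond. The transition state is exo, with the trifluoromethyl group as the reference group.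

How high does this saddle point stand above the two molecules? And when one of us quotes the barrier, which kind of energy, which level and which medium does that number belong to?

We fix our setting now: the setting, unless another is named: electronic energy, ωB97M-V/def2-TZVP//B3LYP-D3(BJ)/def2-SVP, the gas phase, with a barrier measured from the separated molecules. For this saddle point the calculation gives a barrier of 10.3 kcal/mol in electronic energy above the separated molecules at ωB97M-V/def2-TZVP//B3LYP-D3(BJ)/def2-SVP in the gas phase.

Now we walk through the kinds of energy, starting from that bare electronic number. With the zero-point term included, we have a barrier of 11.7 kcal/mol in electronic energy with zero-point energy above the separated molecules at ωB97M-V/def2-TZVP//B3LYP-D3(BJ)/def2-SVP in the gas phase. Enthalpy is the next kind on the board, and here the step has a barrier of 11.1 kcal/mol in enthalpy above the separated molecules at ωB97M-V/def2-TZVP//B3LYP-D3(BJ)/def2-SVP in the gas phase.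

The free energy of activation is the difference in Gibbs free energy between the saddle point and the separated reactants at a given temperature and standard state.

For this step, the calculation arrives at a barrier of 24.6 kcal/mol in free energy (harmonic, 1 atm) above the separated molecules at ωB97M-V/def2-TZVP//B3LYP-D3(BJ)/def2-SVP in the gas phase. The treatment of low modes brings us to a barrier of 25.3 kcal/mol in free energy (low modes after Grimme, 1 atm) above the separated molecules at ωB97M-V/def2-TZVP//B3LYP-D3(BJ)/def2-SVP in the gas phase. The standard state comes next, and with harmonic modes we write down a barrier of 22.7 kcal/mol in free energy (harmonic, 1 M) above the separated molecules at ωB97M-V/def2-TZVP//B3LYP-D3(BJ)/def2-SVP in the gas phase. The same standard state with the low modes treated leaves us with a barrier of 23.4 kcal/mol in free energy (low modes after Grimme, 1 M) above the separated molecules at ωB97M-V/def2-TZVP//B3LYP-D3(BJ)/def2-SVP in the gas phase.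

What does another level make of the same structures? Keeping the structures of the saddle point and of the minima on both sides as B3LYP-D3(BJ)/def2-SVP gave them, the barrier in electronic energy above the separated molecules in the gas phase is 4.6 kcal/mol at B3LYP-D3(BJ)/def2-SVP, 8.7 kcal/mol at M06-2X/6-311+G(d,p), 10.0 kcal/mol at ωB97X-D/6-311+G(d,p) and 10.3 kcal/mol at ωB97M-V/def2-TZVP. We take the shifts one at a time. Set against B3LYP-D3(BJ)/def2-SVP, M06-2X/6-311+G(d,p)//B3LYP-D3(BJ)/def2-SVP raises the barrier, counted from the separated molecules, by 4.1 kcal/mol; both barriers are in electronic energy in the gas phase. The second shift goes on the board beside it: set against B3LYP-D3(BJ)/def2-SVP, ωB97X-D/6-311+G(d,p)//B3LYP-D3(BJ)/def2-SVP raises the barrier, counted from the separated molecules, by 5.4 kcal/mol; both barriers are in electronic energy in the gas phase.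

Last comes the surrounding medium, with two models for each of two solvents. Going from the gas phase to a conductor-like polarizable continuum model of acetonitrile at B3LYP-D3(BJ)/def2-SVP, in electronic energy, raises the barrier, counted from the separated molecules, by 1.4 kcal/mol. The second model of that solvent is next: going from the gas phase to the SMD (solvation model based on density) continuum model of acetonitrile at B3LYP-D3(BJ)/def2-SVP, in electronic energy, moves the barrier, counted from the separated molecules, by 0.2 kcal/mol: the two values count as about the same. We turn to the other solvent: going from the gas phase to a conductor-like polarizable continuum model of toluene at B3LYP-D3(BJ)/def2-SVP, in electronic energy, moves the barrier, counted from the separated molecules, by 0.8 kcal/mol: the two values count as about the same. Its second model closes the list: going from the gas phase to the SMD (solvation model based on density) continuum model of toluene at B3LYP-D3(BJ)/def2-SVP, in electronic energy, moves the barrier, counted from the separated molecules, by 0.4 kcal/mol: the two values count as about the same.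

Where does the step lead? The path shows a -25.1 kcal/mol reaction energy in electronic energy between the minima at the two ends of the path at B3LYP-D3(BJ)/def2-SVP in the gas phase. The step has a -30.6 kcal/mol reaction energy in electronic energy between the minima at the two ends of the path at ωB97M-V/def2-TZVP//B3LYP-D3(BJ)/def2-SVP in the gas phase.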